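Notes to self. Bonds to be made in `CC(=O)[N-:3]/[N+:1](C)=[N:8]/C.COC[C:7]#[CH:2]>>COC[C:7]1=[CH:2][N:8](C)[N:1](C)[N:3]1C(C)=O`: N8-C2 and N3-C7, two new ones, and none is drawn as broken outright. N8-N1 drops to a single bond. C2-C7 is a triple bond on the left and a double bond on the right.

Reading the partners: N3 carries the acetyl group and the formal minus charge, N1 carries a methyl group and the formal plus charge, and N8 carries the other methyl group. On the other partner, C2 holds the hydrogen and C7 holds the methoxymethyl group. So the acetyl nitrogen ends up bonded to the substituted carbon, and the methyl-bearing N8 to the carbon with the hydrogen. The product is a five-membered ring of C7, C2, N8, N1 and N3, with no formal charges left. As drawn, from left to right, this step is a 1,3-dipolar cycloaddition of an azimine to an alkyne.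

The saddle point and the minima on both sides were optimised at B3LYP-D3(BJ)/def2-SVP, and every other level is a single point on those geometries. How high is the barrier at each level, and what does each change of level do to it? Unless the sentence names something else, read every energy as electronic energy at B3LYP-D3(BJ)/def2-SVP in the gas phase and every barrier as measured from the separated molecules.

Shifts go down in these notes before the barriers. Start with the change of basis set alone. Set against B3LYP-D3(BJ)/def2-SVP, B3LYP-D3(BJ)/6-31G(d)//B3LYP-D3(BJ)/def2-SVP moves the barrier, counted from the separated molecules, by 0.6 kcal/mol: the two values count as about the same; both barriers are in electronic energy in the gas phase. Next come two levels that differ from the geometry's own in functional and in basis set. Set against B3LYP-D3(BJ)/def2-SVP, ωB97M-V/def2-TZVP//B3LYP-D3(BJ)/def2-SVP raises the barrier, counted from the separated molecules, by 6.2 kcal/mol; both barriers are in electronic energy in the gas phase. Set against B3LYP-D3(BJ)/def2-SVP, ωB97X-D/6-311+G(d,p)//B3LYP-D3(BJ)/def2-SVP raises the barrier, counted from the separated molecules, by 6.3 kcal/mol; both barriers are in electronic energy in the gas phase. The last level keeps the basis set and changes the functional. Set against B3LYP-D3(BJ)/def2-SVP, PBE0-D3(BJ)/def2-SVP//B3LYP-D3(BJ)/def2-SVP moves the barrier, counted from the separated molecules, by 0.8 kcal/mol: the two values count as about the same; both barriers are in electronic energy in the gas phase.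

Now the barriers themselves, in that order, opening with the reference value. The step has a barrier of 2.7 kcal/mol above the separated molecules, in electronic energy at B3LYP-D3(BJ)/def2-SVP in the gas phase. With the change of basis set comes a barrier of 2.1 kcal/mol above the separated molecules, in electronic energy at B3LYP-D3(BJ)/6-31G(d)//B3LYP-D3(BJ)/def2-SVP in the gas phase. Next stands a barrier of 8.9 kcal/mol above the separated molecules, in electronic energy at ωB97M-V/def2-TZVP//B3LYP-D3(BJ)/def2-SVP in the gas phase. Then comes a barrier of 9.0 kcal/mol above the separated molecules, in electronic energy at ωB97X-D/6-311+G(d,p)//B3LYP-D3(BJ)/def2-SVP in the gas phase. The last level is quoted from two starting points: a barrier of 1.9 kcal/mol above the separated molecules, in electronic energy at PBE0-D3(BJ)/def2-SVP//B3LYP-D3(BJ)/def2-SVP in the gas phase, and a barrier of 10.2 kcal/mol above the complex of the two partners, in electronic energy at PBE0-D3(BJ)/def2-SVP//B3LYP-D3(BJ)/def2-SVP in the gas phase. The depth of the complex is no sharp number here: in a double-zeta basis close partners borrow each other's basis functions, and that lowers both the complex and the transition state by a few kcal/mol against the separated molecules.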